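Question: which bonds change when `[BH3-][NH3+]` and `CC(=O)c1ncco1` give `BN` and `C[C@@H](O)c1ncco1`, where does the transition state lie, and how high is the barrier?

In `[BH3-:1][NH3+:3]` the boron atom B1 is joined to the nitrogen atom N3, with a formal negative charge on B1 and a formal positive charge on N3. Each of these two atoms carries three hydrogens; the one that matters on B1 is H1, and the one that matters on N3 is H3. In `C[C:7](c1ncco1)=[O:9]` the carbonyl carbon C7 is double bonded to O9 and bears two further groups, a methyl group and a ring. That ring has five members, with one oxygen and one nitrogen among them. It is attached to C7 through the carbon that stands between its oxygen and its nitrogen. Neither C7 nor O9 carries a hydrogen as drawn.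

In `C[C@H:7](c1ncco1)[OH:9]` each of them carries one: the former H1 sits on C7, the former H3 sits on O9, and the methyl group and the ring are still on C7. In `[BH2:1][NH2:3]` B1 and N3 are left with two hydrogens each. So two bonds form, H3-O9 and H1-C7, and two break, H3-N3 and B1-H1, while C7-O9 drops to a single bond.

As drawn, from left to right, this step is a transfer of two hydrogens from an amine borane to a carbonyl group.

Where on the path does the transition state lie? How high is the barrier? Do the four bonds around H3 and H1 change together or one after the other? The answer follows the path from the reactant end to the product end, with the two hydrogens H3 and H1 in view. Two conventions apply throughout. Unless something else is named, an energy here is an electronic energy at B3LYP-D3(BJ)/def2-SVP in the gas phase, and a barrier is counted from the complex of the two partners. By bond order is meant the Wiberg bond order in the IAO basis.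

The lengths to look at are the four around H3 and H1, each with its bond order. On the computed path, 25% into the stretch of the path in which the bonds change, the electronic energy at B3LYP-D3(BJ)/def2-SVP in the gas phase stands at 10.5 kcal/mol above the complex of the two partners; H3-O9 is 1.54 Å long (bond order 0.15), H1-C7 is 1.77 Å long (0.13), H3-N3 is 1.06 Å long (0.74), B1-H1 is 1.24 Å long (0.80).

Now the saddle point, with the same four bonds in view. The transition state lies at 43% of the stretch of the path in which the bonds change, and judged by how far the bond changes have come, the transition state is central. What do the four bonds look like at that place? 43% into the stretch of the path in which the bonds change, the electronic energy at B3LYP-D3(BJ)/def2-SVP in the gas phase stands at 14.8 kcal/mol above the complex of the two partners; H3-O9 is 1.30 Å long (bond order 0.34), H1-C7 is 1.41 Å long (0.40), H3-N3 is 1.18 Å long (0.55), B1-H1 is 1.37 Å long (0.51).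

How high is the saddle point? The climb to it comes out as a 14.8 kcal/mol barrier in electronic energy above the complex of the two partners at B3LYP-D3(BJ)/def2-SVP in the gas phase. Beside it stands a 17.2 kcal/mol barrier in electronic energy above the complex of the two partners at ωB97M-V/def2-TZVP//B3LYP-D3(BJ)/def2-SVP in the gas phase.

Now the question of sequence, taking each hydrogen in turn. For the hydrogen passing from B1 to C7, B1-H1 reaches half of its change at 44% of the stretch of the path in which the bonds change, and H1-C7 reaches half of its change at 45% of that stretch. For the hydrogen passing from N3 to O9, H3-N3 reaches half of its change at 47% of that stretch, and H3-O9 reaches half of its change at 47% of that stretch. At the saddle point itself, H3-O9 and H3-N3 are about equally far along at the transition state, and B1-H1 and H1-C7 are about equally far along at the transition state. How many stages does the path have? The path has a single stage.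

The same four lengths are what to look at once more, on the product side of the saddle point. In the calculation, 96% into the stretch of the path in which the bonds change, the electronic energy at B3LYP-D3(BJ)/def2-SVP in the gas phase stands at 5.2 kcal/mol below the complex of the two partners; H3-O9 is 0.97 Å long (bond order 0.80), H1-C7 is 1.11 Å long (0.84), H3-N3 is 1.94 Å long (0.07), B1-H1 is 1.85 Å long (0.08). At 96% of that stretch the path is not yet at its end: the energy there lies 7.3 kcal/mol above the minimum at the product end of the path. The calculation gives a reaction energy in electronic energy between the minima at the two ends of the path at B3LYP-D3(BJ)/def2-SVP in the gas phase that comes to -12.5 kcal/mol.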